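`CO[C+]([CH:4]=[CH2:5])/[CH:9]=[CH:8]/Cl`

Chlorine sits on C8 along with one hydrogen, C5 is a methylene end, and the methoxy group sits on the cationic carbon that links C4 and C9, all in `CO[C+]([CH:4]=[CH2:5])/[CH:9]=[CH:8]/Cl>>COC1=[CH:9][C@@H:8](Cl)[CH2:5][CH+:4]1`. C8 and C5 are the two ends of the chain, with C9 and C4 next to them. The step drawn here, read from left to right, is a 4 pi electrocyclic ring closure of a pentadienyl cation.

C5-C8 forms in this step. C5-C4 drops to a single bond, and C9-C8 drops to a single bond too, while the bond between C9 and the methoxy-bearing carbon rises to a double bond. The product is drawn with a five-membered ring, and its formal cation stands on C4. Open questions: how long is the new bond at the saddle point, how far have the three bonds C5-C8, C5-C4 and C9-C8 moved, does either end of the new bond take up charge, how high is the climb, and where does it end?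

The charges are IAO charges and the bond orders are of Wiberg's kind, in the IAO basis, at B3LYP-D3(BJ)/def2-SVP. The saddle point in the calculation has a C5-C8 distance of 2.00 Å at the transition state, against a C5-C8 distance of 1.54 Å at the product end of the path. Its bond orders are a bond order of 0.49 for C5-C8 at the transition state, then a bond order of 1.42 for C5-C4 and a bond order of 1.30 for C9-C8. Put as progress, C5-C8 stands at 49% of its change in bond order. The saddle point is central, and the path has a single stage.

Now the two ends of the new bond. The reactant has C5 with a charge of -0.17 e at the reactant end of the path and C8 with a charge of -0.05 e. The saddle point carries C5 with a charge of -0.20 e at the transition state and C8 with a charge of -0.07 e.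

Now the height. The level is ωB97M-V/def2-TZVP//B3LYP-D3(BJ)/def2-SVP in the gas phase and the energies are given in electronic energy, unless something else is named; a barrier is counted from the reactant at its lowest located minimum. The climb comes out as a barrier of 21.4 kcal/mol in electronic energy above the reactant at its lowest located minimum at ωB97M-V/def2-TZVP//B3LYP-D3(BJ)/def2-SVP in the gas phase. The step then closes with a reaction energy in electronic energy between the separate, relaxed molecules of the two sides at ωB97M-V/def2-TZVP//B3LYP-D3(BJ)/def2-SVP in the gas phase that comes to 6.0 kcal/mol.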